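A: In `CCC/[CH:1]=[CH:6]\[O:9][CH2:4][CH:2]=[CH2:3]>>CCC[C@@H:1]([CH2:3][CH:2]=[CH2:4])[CH:6]=[O:9]` the bond to make is C1-C3 and the bond to break is O9-C4.

B: What links those four atoms on the left side?

A: C1 carries the propyl chain and is double-bonded to C6. C6 carries O9, O9 carries the methylene carbon C4, C4 is joined to C2, and C2 is double-bonded to the terminal methylene carbon C3. The chain C1, C6, O9, C4, C2, C3 is six atoms long, with a double bond at each end.

B: If C1-C3 forms and O9-C4 breaks, what becomes of those two double bonds?

A: C1-C6 drops to a single bond, and C2-C3 drops to a single bond. C6-O9 rises to a double bond, and C4-C2 rises to a double bond. The reactant has two carbon-carbon double bonds, C1-C6 and C2-C3; the product has one, C4-C2, beside the carbon-oxygen double bond C6-O9. The ether oxygen ends up as the oxygen of an aldehyde group at C6.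

B: So the allyl part has turned end for end?

A: Yes. C4, bonded to oxygen in the reactant, is the terminal methylene carbon of the product, and C3, the terminal methylene carbon of the reactant, is the methylene carbon bound to C1 in the product.

B: What does C1 look like on the right side?

A: It bears a hydrogen, the propyl chain, C3 and C6, four different groups, so it is a stereocentre, drawn with one configuration. Neither the reactant nor the product holds a ring as drawn.

B: And the transition state?

A: There the reacting atoms C1, C6, O9, C4, C2 and C3 form a ring of six atoms, a boat.

B: How high is the climb to that boat?

A: Energies are electronic, at B3LYP-D3(BJ)/def2-SVP; the barrier is counted from the minimum at the reactant end of the path; each number in a solvent rests on single points at the gas-phase geometries and is set against the gas phase; 0.5 kcal/mol or less counts as about the same. The calculation gives this step a barrier of 29.9 kcal/mol in the gas phase.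

B: With the conductor-like model, acetonitrile lowers the barrier by 1.3 kcal/mol; toluene lowers it by 0.7 kcal/mol.

A: With SMD, acetonitrile lowers the barrier by 0.8 kcal/mol; toluene lowers it by 0.4 kcal/mol: the second counts as about the same as in the gas phase.

B: For each solvent the two continuum models, the conductor-like one and SMD, give barriers within 0.5 kcal/mol of each other. C6 and O9 are the carbon and the oxygen of the aldehyde group in the product.

A: The charges are IAO charges. The labelled atoms are C1, C6, O9, C4, C2 and C3 as drawn, and at them C1-C3 forms, O9-C4 breaks, C6-O9 and C4-C2 rise to double bonds, and C1-C6 and C2-C3 drop to single bonds.

B: At the transition state the labelled atoms bear 0.23 e more charge, signs aside, than at the reactant end of the path.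

A: Of every 100 steps computed alike whose labelled atoms bear over 0.10 e more charge, signs aside, at the transition state, acetonitrile in the conductor-like model lowers the barrier in 64, leaves it about the same in 20 and raises it in 16: this step is one of the 64 with the lower barrier; in SMD acetonitrile lowers this step's barrier.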